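The ring of atoms in which the bonds change can be read off the reaction as drawn: `N#CC[N:4]=[N+:7]=[N-:1].C[C:5](C=O)=[CH2:2]>>C[C@:5]1(C=O)[N:4](CC#N)[N:7]=[N:1][CH2:2]1`. As drawn, from left to right, this step is a 1,3-dipolar cycloaddition of an azide to an alkene. At the saddle point the reacting atoms N4, N7, N1, C2 and C5 form a ring of five atoms, three nitrogens from one molecule and two carbons from the other.

Take the two molecules in turn, as you would when planning the reaction. The azide is `N#CC[N:4]=[N+:7]=[N-:1]`. Its three nitrogens stand in a row: N4, N7, N1. N4 is the inner nitrogen, the one bonded to carbon. It carries a methylene group, and that methylene carries a cyano group. N7 is the middle nitrogen, with a formal positive charge as drawn. N1 is the outer nitrogen, bonded to N7 alone, with a formal negative charge as drawn.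

The alkene is `[CH2:2]=[C:5](C)C=O`, an aldehyde with a methyl branch. Its double bond runs between C5 and C2. C2 is a plain methylene end, with two hydrogens and no other group. C5 is the substituted end: it holds a methyl group and a formyl group.

Matching the labels across the arrow gives the bond changes. Two new bonds form, N4-C5 and N1-C2, and both join the azide to the alkene. N4, with its cyanomethyl arm, goes to the substituted carbon C5. N1 goes to the methylene carbon C2. The C5-C2 double bond drops to a single bond, and the N4-N7 double bond drops to a single bond. N7-N1 is drawn as a double bond on both sides of the arrow. No bond breaks outright, and every atom of both molecules stays in the product.

The product is `C[C@@:5]1(C=O)[CH2:2][N:1]=[N:7][N:4]1CC#N`, a five-membered ring that runs C5, N4, N7, N1, C2 and back to C5. The formal charges of the azide are gone from it. C5 now bears four different groups: the methyl group, the formyl group, N4 and C2. N4 keeps its cyanomethyl arm. The new bond N4-C5 joins the two atoms that bear substituents, while N1-C2 joins two atoms that bear none.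

Energies are electronic, at B3LYP-D3(BJ)/def2-SVP in the gas phase, counted from the complex of the two partners; how far a bond has come means the share made of its change in Wiberg bond order between the path's two ends. The step has a barrier of 18.6 kcal/mol and a reaction energy of -17.3 kcal/mol. The saddle point has N4-C5 at 2.21 Å (bond order 0.27) and N1-C2 at 2.04 Å (bond order 0.43). The 434 steps of its class, computed alike, have a median of 35% for how far the two forming bonds have come at the saddle point, and eight of ten lie between 26% and 39%; here it is 36% on the mean: this step lies inside that span. These steps split at their median reaction energy, -21.0 kcal/mol: the more downhill half has its saddle points at a median of 34%, the other half at 37%: in this class the bonds have come less far at the saddle points of the more downhill steps; this step is of the less downhill half. Three classes computed alike, in the order of their median reaction energies, each with that median and with the median of how far the bonds have come at its saddle points: 158 steps of the kind a 1,3-dipolar cycloaddition of an azimine to an alkyne: -51.5 kcal/mol, 30%; this step's own class, 434 steps: -21.0 kcal/mol, 35%; 42 steps of the kind a Chugaev elimination: +2.6 kcal/mol, 45%. On a next step of this step's class allow for 9 points to either side of the class's median: eight of ten or more of its steps lie within that; less far the more downhill that next step is.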